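`CN1CCN(c2oc3ccc(Cl)cc3c(=O)c2[CH:4]=[O:2])CC1.[RuH2:3]<-1<-2(<-[C-]#[O+])<-[NH:5](CC[P]2(C(C)C)C(C)C)CC[P]1(C(C)C)C(C)C`

Begin with the organic partner: a chromone frame with a chlorine on its benzene ring and a methylpiperazine ring bound through nitrogen to the carbon beside the ring oxygen. On the neighbouring carbon, next to the ring ketone, hangs the aldehyde, with C4 double-bonded to O2 and carrying its own hydrogen. That aldehyde is the part you watch, and here is the step in which it takes part. `CN1CCN(c2oc3ccc(Cl)cc3c(=O)c2[CH:4]=[O:2])CC1.[RuH2:3]<-1<-2(<-[C-]#[O+])<-[NH:5](CC[P]2(C(C)C)C(C)C)CC[P]1(C(C)C)C(C)C>>CN1CCN(c2oc3ccc(Cl)cc3c(=O)c2[CH2:4][O-:2])CC1.[RuH+:3]<-1<-2(<-[C-]#[O+])<-[P](C(C)C)(CC[NH:5]2CC[P]1(C(C)C)C(C)C)C(C)C`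

What happens here is the shift of a hydride from a pincer complex of ruthenium to a carbonyl group, as far as the ion pair. What sits on the metal? The ligands on Ru3 at the start include carbon monoxide and an amine pincer with two diisopropylphosphino arms. Beside those, Ru3 holds H3 and a further hydride, and N5, the central atom of the pincer, carries H5. OrbMol v2 (a neural network potential) gave both geometries and energies. Which atoms move? In the drawing C4-H3 forms while Ru3-H3 breaks. Read the end of the drawing, and C4 has become a carbon bearing O2, the former H3 and its old hydrogen, with a negative charge on O2 and a positive one on Ru3.

The drawing leaves some things open. How do the partners lie at the outset, when it shows them apart? At the start the two molecules form a single complex. How far has H3 travelled on its way from Ru3 to C4? At the top C4-H3 measures 1.56 Å, and Ru3-H3 measures 1.77 Å at the top. Is H5 already in touch with O2? O2···H5 stands at 1.94 Å at the top, while N5-H5 is 1.03 Å at the top. And the aldehyde and the pincer? O2-C4 is 1.26 Å at the top, and Ru3-N5 is 2.18 Å at the top. What angles do H3 and H5 make? The angle Ru3-H3-C4 is 137° at the top, and the angle N5-H5-O2 is 150° at the top.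

Does H3 part from the metal altogether? Though it is not drawn, at the end H3 is still held by Ru3 as well. What becomes of H5 and the charged partners? At the end H5 is still on N5 and holds O2, and the two ions lie together as a pair. And the distances at the two ends? No bond lengths are given for the start and the end, as too few were checked.

Turn now to the energies. OrbMol v2 was fitted to ωB97M-V/def2-TZVPD; a small network taught at that level on like steps corrected its electronic energies. Which term stays outside the count? Electronic energies contain no zero-point energy, while a hydrogen moves in this step. The measure is gas-phase electronic energy, from the starting minimum. How steep is the way up? The step carries a barrier that comes to 9.0 kcal/mol. The barrier counts from one conformer and arrangement of the partners, and a lower one may exist. And where does it land? The second minimum sits 6.6 kcal/mol above the first. The finish lies behind a return barrier of 2.4 kcal/mol. How firmly can you trust that last figure? One barrier of the step, forward or back, lies near the error of the method. How far does all this reach? Just this step of the cycle was computed.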